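`O=[C:6]=[C:2](F)F.CC(C)[C:4]#[CH:9]`

Two bonds have to be made on this board, C2-C9 and C6-C4, and the reaction as drawn is `O=[C:6]=[C:2](F)F.CC(C)[C:4]#[CH:9]>>CC(C)[C:4]1=[CH:9][C:2](F)(F)[C:6]1=O`. Nothing has to break outright: C2-C6 drops to a single bond, and C4-C9 goes from a triple bond to a double bond. As drawn, from left to right, this step is a [2+2] cycloaddition of a ketene with an alkyne to a cyclobutenone. Partner A is `O=[C:6]=[C:2](F)F`, which bears C2 and C6, and partner B is `[CH:9]#[C:4]C(C)C`, which bears C4 and C9.

Let us look at what sits on the four reacting carbons. On partner A, C2 carries the two fluorine atoms and C6 carries the oxygen. On partner B, C4 carries the isopropyl group and C9 carries its one hydrogen. C6 closes onto C4, C2 closes onto C9, and a ring of four atoms results. So we have questions for the board. Do the two new bonds grow in step, or does one of them run ahead? Where on the path does the saddle point lie? And what does it cost to bring these two molecules into its shape?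

We need a common language for the bonds. Bond orders are Wiberg bond orders in the IAO basis and charges are IAO charges, at B3LYP-D3(BJ)/def2-SVP. Now we go to the saddle point itself, which has a single imaginary frequency of 294i cm-1. The optimised structure has C2-C9 at 2.71 Å and C6-C4 at 1.93 Å at the transition state. Which of the two new bonds has come further? The bond order of C2-C9 at the transition state, 0.10, is smaller than that of C6-C4, 0.36. In terms of progress, C6-C4 has covered 35% of the way to its product bond order at the transition state, and C2-C9 has covered 10% of the way to its product bond order. What moves in the imaginary mode? Of the stretching of the two forming bonds in the imaginary mode, C6-C4 makes up 97%. As for the sequence, along the path C2-C9 lags behind C6-C4, and along the path the bonds change in one stage.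

And the two old bonds? Here we read a bond order of 1.46 for C2-C6 at the transition state and a bond order of 2.44 for C4-C9. Where does that place the saddle point? The saddle point is early, and the two forming bonds have made 23% of their change in bond order on average at the transition state.

How does the charge sit on the end atoms of the two partners? On partner A we see a charge of 0.33 e on C6 at the reactant end of the path and a charge of 0.27 e on C6 at the transition state. On partner B we see a charge of -0.24 e on C9 at the reactant end of the path and a charge of -0.14 e on C9 at the transition state.

Now we turn to energies. What follows is electronic energy at ωB97M-V/def2-TZVP on geometries from B3LYP-D3(BJ)/def2-SVP in the gas phase, with each barrier counted from the complex of the two partners, wherever nothing else is named. How high is the climb? The calculation gives a 9.7 kcal/mol barrier at ωB97M-V/def2-TZVP//B3LYP-D3(BJ)/def2-SVP in the gas phase, in electronic energy, above the complex of the two partners. What does it cost to bend each partner into shape? The electronic distortion energy of partner A at B3LYP-D3(BJ)/def2-SVP in the gas phase, 16.1 kcal/mol, is larger than that of partner B, 3.2 kcal/mol. Against that cost stands an electronic interaction energy of -16.9 kcal/mol between the two distorted partners at the transition state at B3LYP-D3(BJ)/def2-SVP in the gas phase. Where does the step end? The path closes with a -71.0 kcal/mol reaction energy at ωB97M-V/def2-TZVP//B3LYP-D3(BJ)/def2-SVP in the gas phase, in electronic energy, between the minima at the two ends of the path.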